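`COC(=O)[C@:5]12[C@H](SC)[C@@H](C)[C@H:8]([CH:3]=[CH:9]1)[O:7][C:1]2=O`

Notes to self on this step, straight from the drawing: C5 carries a methyl ester group and the lactone carbonyl carbon C1, and its neighbour on the saturated side bears a methylthio group, while C8 carries one hydrogen and the lactone oxygen O7, and its neighbour on the saturated side bears a methyl group: `COC(=O)[C@:5]12[C@H](SC)[C@@H](C)[C@H:8]([CH:3]=[CH:9]1)[O:7][C:1]2=O>>COC(=O)[C:5]1=[CH:9][CH:3]=[CH:8][C@H](C)[C@H]1SC.O=[C:1]=[O:7]`.

As drawn, from left to right, this step is a retro-Diels-Alder loss of carbon dioxide from the bicyclic adduct of a 2-pyrone and an alkene.

The left side is one molecule with C5 and C8 as its bridgeheads. Three bridges link them. The lactone bridge runs through C1 and O7, with a carbonyl oxygen on C1. The alkene bridge runs through C9 and C3, with C9 attached to C5 and C3 attached to C8. The saturated bridge has two carbons, the methylthio-bearing one attached to C5 and the methyl-bearing one attached to C8.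

The right side is two molecules. One is carbon dioxide, made up of C1, O7 and the carbonyl oxygen of C1. The other is a six-membered carbon ring with two double bonds.

Two bonds break: C5-C1 breaks and C8-O7 breaks. No bond forms between atoms that were apart on the left side. In the ring, C5-C9 rises to a double bond, C3-C8 rises to a double bond, and C9-C3 drops to a single bond. In the small molecule, O7-C1 rises to a double bond. C5 and C8 are stereocentres on the left and carry no stereo mark on the right.

Each reaction energy is taken between the separate, relaxed molecules of the two sides; the geometries come from B3LYP-D3(BJ)/def2-SVP and stay the same at both levels; the energies are electronic, in the gas phase.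

For this step the calculation gives a reaction energy of -9.9 kcal/mol at M06-2X/def2-TZVP and of -7.2 kcal/mol at ωB97M-V/def2-TZVP: the reaction energy shifts by +2.7 kcal/mol.

Over 384 counted steps of this class, the median shift is +1.8 kcal/mol and eight of ten fall between +1.4 kcal/mol and +2.4 kcal/mol; this step is among those counted and lies over that span.

On a further step of the class, the class's rule gives its reaction energy at ωB97M-V/def2-TZVP as the one at M06-2X/def2-TZVP plus 1.8 kcal/mol, give or take 0.6 kcal/mol (how far the span above reaches from its median); that margin is on the change of level alone.

For this step the rule yields -9.9 kcal/mol plus 1.8 kcal/mol, that is -8.1 kcal/mol; at ωB97M-V/def2-TZVP the calculation gives -7.2 kcal/mol, a gap of 0.9 kcal/mol, outside the margin.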